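Student: How high is the barrier when the acetyl group of `C=C(OC(C)=O)C(N)=O` moves from oxygen to carbon, and what does the transition state look like?

Tutor: Let us begin with somebody who had to answer your question without a computer. This forecaster could see the drawn structures of the reactant and of the product `CC(=O)CC(=O)C(N)=O`, the list of bonds that change, and the method and medium of the calculation to come. No energy, no distance and no bond order was available to it. With labels on the reacting atoms the step reads `C[C:2](=O)[O:8][C:4](C(N)=O)=[CH2:7]>>C[C:2](=O)[CH2:7][C:4](C(N)=O)=[O:8]`.

What anyone can read off the drawing is this. The acetyl carbon C2 is bonded to the oxygen O8, which sits on C4. C4 also carries the amide group and the methylene end C7. In the product the acetyl carbon is attached to C7, and O8 has become the oxygen of a ketone at C4. C7-C2 forms. C2-O8 breaks. C4-O8 rises to a double bond. C7-C4 drops to a single bond. The reacting atoms C2, O8, C4 and C7 close a ring of four atoms at the transition state.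

From that ring the forecaster reasoned toward the barrier. It thought that, with nothing at hand to assist, the acetyl group could only migrate across this four-membered arrangement. Such a shift was expected to be costly, clearly above what a reorganisation through a wider ring would ask. The amide group on C4 was thought to make C7 a poorer partner for the acetyl carbon, so the forecaster expected no great relief from it. The methyl group on C2 should merely look on.

For the geometry, the forecaster pictured the acetyl group bridging the enol unit, roughly midway between oxygen and carbon. The ester bond from C2 to O8 should then be stretched past its ordinary length. The new link from C7 to C2 was expected to be the longer of the two. The forecaster argued that a bond between two carbons forms at a greater distance than a bond from carbon to oxygen breaks in a bridged shape of this kind. Since the bridge looked symmetric and the climb steep, the forecaster judged that the transition state would be central.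

Now to the calculation, starting with the geometry of the saddle point, which has a single imaginary frequency of 650i cm-1. For the bond being made, the optimised structure shows a C7-C2 distance of 2.12 Å at the transition state, against a C7-C2 distance of 1.53 Å at the product end of the path. On this distance, the blind forecast of 2.15 Å for C7-C2 at the transition state was 0.03 Å too long, which counts as a hit. The bond being given up starts from a C2-O8 distance of 1.38 Å at the reactant end of the path, and at the saddle point one finds a C2-O8 distance of 1.87 Å at the transition state. The forecast of 1.95 Å for C2-O8 was 0.08 Å too long, which counts as a hit.

Next comes the height of the climb, and a convention is needed: barriers are counted from the minimum at the reactant end of the path; unless something else is named they are given in electronic energy, in the gas phase, at ωB97M-V/def2-TZVP//B3LYP-D3(BJ)/def2-SVP. The migration has a 45.7 kcal/mol barrier in electronic energy above the minimum at the reactant end of the path at ωB97M-V/def2-TZVP//B3LYP-D3(BJ)/def2-SVP in the gas phase. As to the energy, the blind forecast of 44.0 kcal/mol for the barrier in electronic energy above the minimum at the reactant end of the path at ωB97M-V/def2-TZVP//B3LYP-D3(BJ)/def2-SVP in the gas phase was 1.7 kcal/mol too low, which counts as a hit. The other end of the path lies at a -5.7 kcal/mol reaction energy in electronic energy between the minima at the two ends of the path at ωB97M-V/def2-TZVP//B3LYP-D3(BJ)/def2-SVP in the gas phase.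

What remains is how far along the saddle point lies. A word on the measures used: the bond orders are of Wiberg's kind, in the IAO basis and the charges are IAO charges, at B3LYP-D3(BJ)/def2-SVP. Among the two bonds that are made and given up, the calculation finds a C7-C2 bond order of 0.37 at the transition state and a C2-O8 bond order of 0.40. Expressed as progress, C7-C2 has covered 38% of the way to its product bond order, and C2-O8 has covered 60% of the way to its product bond order. The two bonds that only change their order stand at a C4-O8 bond order of 1.40 and a C7-C4 bond order of 1.37. Averaged, the two forming and breaking bonds have made 49% of their change in bond order on average. Regarding the place of the saddle point on the path, the blind forecast that the transition state would be central holds: the saddle point is central.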